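`n1[c:3]([c:2](-c2c(cccc2Cl)Cl)cc2cnc(C)nc12)[NH:7][C:5](=[O:1])[C:6](F)(F)F`

The part that moves is the acyl end of the amide on the ring, which turns about C5-N7 in this molecule: `n1[c:3]([c:2](-c2c(cccc2Cl)Cl)cc2cnc(C)nc12)[NH:7][C:5](=[O:1])[C:6](F)(F)F`

The step is a turn about the bond from carbon to nitrogen in an N-aryl amide. N7 carries H7 and joins C3 of the fused bicyclic ring system, while C5 carries O1 and the trifluoromethyl carbon C6. C2, the ring neighbour of C3, bears the dichlorophenyl ring, and the other ring neighbour of C3 is a ring nitrogen.

The forecaster read C5-N7 as a secondary amide bond, with C3 on the oxygen side and H7 pointing away from O1 before the turn. It reasoned that turning broke the overlap between the nitrogen lone pair and the carbonyl, leaving the loss of that resonance as the main cost. It judged that the electron-poor bicycle, helped by the ring nitrogen next to C3, already weakened this resonance and argued for a lower barrier than in a simple alkyl amide. It then weighed the trifluoromethyl group, which made the carbonyl carbon hungrier for the lone pair, and concluded that these effects largely cancelled, leaving something near an ordinary anilide. It pictured the dichlorophenyl ring standing almost at right angles to the bicycle and crowding the amide, and supposed that any strain relieved at the saddle point trimmed the barrier a little. It set aside the contact between H7 and the neighbouring ring nitrogen, judging that this hardly depended on the rotation. Finally it pictured N7 pyramidalising at the saddle point and C5-N7 stretching to almost a single bond, and on that reasoning it committed to a barrier.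

The structures and energies were produced by a neural network potential named OrbMol v2. C3 and H7 trade places: C3 is on the side of O1 before the turn, H7 after the turn. Counting starts at the starting minimum, with gas-phase electronic energy. The turn takes a climb of 9.1 kcal/mol to the saddle point. The path was followed from one initial conformer. The guess of 16.0 kcal/mol for the barrier lay 6.9 kcal/mol too high. End minus start comes to 0.4 kcal/mol, and the two count as level. Only one of the two ways over the top was followed.

The geometry along the path reads as follows. C5-N7 goes from 1.37 Å through 1.43 Å in the transition structure to 1.38 Å. For the axis at the transition state the guess, 1.43 Å, equals what was computed. C5-O1 is 1.19 Å before the turn, 1.19 Å at the saddle point and 1.20 Å after the turn. The torsion angle O1-C5-N7-H7 reads 101° at the saddle, against about 170° before the turn and about 10° after the turn. The dihedral angle O1-C5-N7-C3 is about 0° before the turn, -104° at the saddle point and about -160° after the turn. At the saddle point C3 and H7 straddle the carbonyl plane and lean away from O1. The sum of the three bond angles at N7 reads about 355° in the transition structure, against 360° before the turn and 359° after the turn. At the transition state the twist about C3-N7 (zero when flat) comes to about 10°; it is about 15° before the turn and about 15° after the turn. The group joined through C5-C6 turns as well. The potential imitates ωB97M-V in def2-TZVPD.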